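How high is the barrier of the step `CC[CH:5]=[N+:9]=[N-:7].C1CC1[C:2]#[CH:4]>>CC[C@H:5]1[N:9]=[N:7][C:2](C2CC2)=[CH:4]1` at three levels of theory, and how far do the numbers differ from level to level?

C5-C4 and N7-C2 are the two bonds to make. In the drawing no bond is lost outright: C5-N9 drops to a single bond, and C4-C2, a triple bond in `[CH:4]#[C:2]C1CC1`, drops to a double bond. C5 is the diazo carbon of `CC[CH:5]=[N+:9]=[N-:7]`, with an ethyl group and a hydrogen on it, and N7 is the terminal nitrogen. C4 is the alkyne end that bears hydrogen, and C2 bears the cyclopropyl group. In `CC[C@@H:5]1[CH:4]=[C:2](C2CC2)[N:7]=[N:9]1` these atoms and N9 stand in a ring of five atoms, with a double bond between N9 and N7 and another between C2 and C4. The step drawn here, read from left to right, is a 1,3-dipolar cycloaddition of a diazo compound to an alkyne.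

The geometries come from B3LYP-D3(BJ)/def2-SVP: the saddle point and the minima on both sides were optimised there, and each other level is a single point on those geometries. At the saddle point the reacting atoms form a ring of five atoms. What barrier does the geometry's own level give? What do the two single points give on the same structures? And how far does each lie from the first number?

For the energies that come now, unless something else is named, barriers are counted from the separated molecules and given in electronic energy, in the gas phase, at B3LYP-D3(BJ)/def2-SVP. The geometry's own level gives a barrier of 11.3 kcal/mol at B3LYP-D3(BJ)/def2-SVP in the gas phase, in electronic energy, above the separated molecules. The single point that changes the basis set alone returns a barrier of 13.5 kcal/mol at B3LYP-D3(BJ)/def2-TZVP//B3LYP-D3(BJ)/def2-SVP in the gas phase, in electronic energy, above the separated molecules. The other single point, which keeps that basis set and replaces the density functional, returns a barrier of 16.0 kcal/mol at M06-2X/def2-TZVP//B3LYP-D3(BJ)/def2-SVP in the gas phase, in electronic energy, above the separated molecules.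

Now the reaction energies, in the same order of levels. Between the two sides of the step, the calculation arrives at a -56.2 kcal/mol reaction energy at B3LYP-D3(BJ)/def2-SVP in the gas phase, in electronic energy, between the separate, relaxed molecules of the two sides. The change of basis set brings a -50.9 kcal/mol reaction energy at B3LYP-D3(BJ)/def2-TZVP//B3LYP-D3(BJ)/def2-SVP in the gas phase, in electronic energy, between the separate, relaxed molecules of the two sides. The change of density functional brings a -53.9 kcal/mol reaction energy at M06-2X/def2-TZVP//B3LYP-D3(BJ)/def2-SVP in the gas phase, in electronic energy, between the separate, relaxed molecules of the two sides.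

That leaves the differences in the barrier, taken one level at a time. For the change of basis set, with B3LYP-D3(BJ)/def2-SVP as the reference, B3LYP-D3(BJ)/def2-TZVP//B3LYP-D3(BJ)/def2-SVP gives a barrier, counted from the separated molecules, that is 2.2 kcal/mol higher, in electronic energy in the gas phase. For the remaining single point, with B3LYP-D3(BJ)/def2-SVP as the reference, M06-2X/def2-TZVP//B3LYP-D3(BJ)/def2-SVP gives a barrier, counted from the separated molecules, that is 4.7 kcal/mol higher, in electronic energy in the gas phase.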